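`CC(=O)[C:4]#[N+:1][O-:7].C[C:3]#[C:6]Br`

The bonds to be made and changed run between the labelled atoms C4, N1, O7, C3 and C6 of this reaction: `CC(=O)[C:4]#[N+:1][O-:7].C[C:3]#[C:6]Br>>CC(=O)[c:4]1[n:1][o:7][c:3](C)[c:6]1Br`. As drawn, from left to right, this step is a 1,3-dipolar cycloaddition of a nitrile oxide to an alkyne.

The left-hand molecule, `CC(=O)[C:4]#[N+:1][O-:7]`, holds a linear sequence of three reacting atoms as drawn: C4 is triply bonded to N1, and N1 is bonded to O7. N1 carries a formal positive charge and O7 a formal negative charge. C4 bears an acetyl group, attached through its carbonyl carbon, and the bonds of that group stand outside the list of those that change.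

The other molecule, `C[C:3]#[C:6]Br`, is an alkyne with the triple bond C6-C3. C3 bears a methyl group and C6 bears a bromine atom, so the two ends of this triple bond carry different substituents. The reaction as drawn pairs the ends in one particular way: the acetyl-bearing carbon C4 meets the bromine-bearing carbon C6, and the oxygen O7 meets the methyl-bearing carbon C3.

Two bonds form, the carbon-carbon bond C4-C6 and the carbon-oxygen bond O7-C3. In the same step, C4-N1 and C6-C3, each drawn as a triple bond in its reactant, become bonds of a new ring. N1 and O7 remain bonded to each other.

The product, `CC(=O)[c:4]1[n:1][o:7][c:3](C)[c:6]1Br`, is new in its five-membered ring of C4, N1, O7, C3 and C6, drawn with no formal charges; in that ring C4 bears the acetyl group, C6 the bromine atom and C3 the methyl group.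

Counted from the separated molecules; in this class two molecules meet at the saddle point; all at B3LYP-D3(BJ)/def2-SVP in the gas phase, the geometries and harmonic frequencies too. The energy that vibrations keep at absolute zero, the zero-point energy, differs between starting point and saddle point: that difference is added. A correction of +0.5 kcal/mol leads from 11.9 kcal/mol in electronic energy to 12.4 kcal/mol with zero-point energy. Four in five of 118 counted reactions of the class show a correction from +0.3 kcal/mol to +1.0 kcal/mol, median +0.6 kcal/mol. What to try on a further reaction of the class: add 0.6 kcal/mol, allow a margin of 0.4 kcal/mol; at least four cases in five stayed inside that. Here: 11.9 kcal/mol plus 0.6 kcal/mol makes 12.5 kcal/mol, against 12.4 kcal/mol computed: 0.1 kcal/mol apart, inside the margin.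

How often such an estimate holds was counted on some computed cases of the class; for further cases it may hold less often.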